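The one bond to be made in `C[C:8](=[O:3])[CH-:5][N+:2]#[C:9]c1ncco1>>C[c:8]1[o:3][c:9](-c2ncco2)[n:2][cH:5]1` is C9-O3, and no bond has to be broken. As drawn, from left to right, this step is a ring closure of a C-acyl nitrile ylide to an oxazole. The reacting part of the starting molecule is an open chain. A methyl group sits on the acyl carbon C8, which is double-bonded to O3. C8 is joined to C5, a carbon with one hydrogen and a formal negative charge. C5 is joined to N2, which carries a formal positive charge and a triple bond to C9. C9 carries an oxazole ring, attached through the ring carbon that stands between that ring's nitrogen and oxygen. In the product, O3 is bonded to C9, and C8, O3, C9, N2 and C5 make up a five-membered ring. C8-O3 drops to a single bond. C5-C8 rises to a double bond. C9-N2 goes from a triple bond to a double bond. The formal charges on C5 and N2 are gone, and the product is a neutral molecule with two oxazole rings joined by a carbon-carbon single bond.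

Barriers are told in electronic energy, at B3LYP-D3(BJ)/def2-SVP; a solvent model enters by single points alone, on the geometries optimised in the gas phase; barriers are heights above the reactant at its lowest located minimum. For this step the calculation gives a barrier of 3.1 kcal/mol in the gas phase and of 3.5 kcal/mol in a conductor-like polarizable continuum model of toluene; that makes a shift of +0.4 kcal/mol. Among the steps counted for the class, 38 in all, the shifts centre on a median of +0.6 kcal/mol, with eight of ten inside +0.3 kcal/mol to +0.9 kcal/mol; this step belongs to those counted and lies within that span. As for a further step of this class, add 0.6 kcal/mol to its barrier in the gas phase to estimate the one in the conductor-like model of toluene; that estimate has a margin of 0.3 kcal/mol, the span's greatest distance from the median; the margin is on the shift alone, not on how true the continuum model is. Carried out on this step, the rule gives 3.1 kcal/mol plus 0.6 kcal/mol, that is 3.7 kcal/mol; computed in the conductor-like model of toluene, the barrier is 3.5 kcal/mol; the two lie 0.2 kcal/mol apart, inside the margin; the barrier in the gas phase, left as it is, lies 0.4 kcal/mol from the value computed in the conductor-like model of toluene.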